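Let me start you on the structures, so read them with me: `Cc1ccc(-[c:6]2[n:2][n:7][n:8](C)[n:1]2)cc1>>Cc1ccc([C:6]#[N+:1][N-:8]C)cc1.[N:2]#[N:7]`. On the left you have a ring of five atoms, C6, N2, N7, N8 and N1, with one carbon among four nitrogens. C6 carries a benzene ring, and that benzene ring has a methyl group of its own at the para position. N8 carries a second methyl group. N1, N2 and N7 carry no group at all. Now walk round the ring with me: C6 has N2 on one side and N1 on the other, and N8 has N7 on one side and N1 on the other. So N1 stands between the two ring atoms that bear groups, and N2 and N7 are the adjacent pair that remains.

Now compare the right-hand side. C6-N2 breaks and N8-N7 breaks, two bonds in all. N2 and N7 leave as `N#N`, joined by a triple bond in the drawing. C6, N1 and N8 stay together as a chain in `C[N-:8][N+:1]#[C:6]c1ccc(C)cc1`, with the benzene ring on C6 and the methyl group on N8. That chain is drawn with a formal plus on N1 and a formal minus on N8, and with a triple bond between C6 and N1.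

As drawn, from left to right, this step is a loss of dinitrogen from a 2,5-disubstituted tetrazole to a nitrile imine.

From here on you walk the path with me, from the reactant end toward the product end. Here, the level is B3LYP-D3(BJ)/def2-SVP in the gas phase and the energies are given in electronic energy, unless something else is named; a barrier is counted from the minimum at the reactant end of the path. Also, by bond order is meant the Wiberg bond order in the IAO basis, by charge the IAO charge.

Keep your eye on C6-N2 and N8-N7, where the calculation finds that at 25% of the stretch of the path in which the bonds change the electronic energy at B3LYP-D3(BJ)/def2-SVP in the gas phase is 29.7 kcal/mol above the minimum at the reactant end of the path, with C6-N2 at 1.42 Å (bond order 1.11), N8-N7 at 1.82 Å (0.75).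

Where does the transition state lie? The transition state lies at 55% of the stretch of the path in which the bonds change.

What barrier comes with breaking C6-N2 and N8-N7? The calculation gives a barrier of 44.0 kcal/mol in electronic energy above the minimum at the reactant end of the path at B3LYP-D3(BJ)/def2-SVP in the gas phase. Beside it stands a barrier of 51.6 kcal/mol in electronic energy above the minimum at the reactant end of the path at ωB97M-V/def2-TZVP//B3LYP-D3(BJ)/def2-SVP in the gas phase.

How far have C6-N2 and N8-N7 come at the transition state? Judged by how far the bond changes have come at the transition state, 69% on average (under 40% early, over 60% late), the transition state is late; the per cent of the stretch says where it lies on the way, which is another measure. Along the path the bonds change in one stage.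

Now put your eye on C6-N2 and N8-N7 at the top of the climb: at 55% of the stretch of the path in which the bonds change the electronic energy at B3LYP-D3(BJ)/def2-SVP in the gas phase is 44.0 kcal/mol above the minimum at the reactant end of the path, with C6-N2 at 1.83 Å (bond order 0.50), N8-N7 at 2.14 Å (0.34).

At 55% of that stretch the path is not yet at its end: the energy there lies 18.9 kcal/mol above the minimum at the product end of the path. The calculation arrives at a 25.1 kcal/mol reaction energy in electronic energy between the minima at the two ends of the path at B3LYP-D3(BJ)/def2-SVP in the gas phase.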